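Which bonds change in this step, and what barrier does the calculation give for it? In `CCC[CH2:9][CH2:8][N+:3](C)(C)[O-:1]>>CCC[CH:9]=[CH2:8].C[N:3](C)[OH:1]`, the nitrogen N3 carries two methyl groups, the oxygen O1 and the methylene carbon C8, and the carbon C9 next to C8 carries a propyl chain and two hydrogens, of which H9 is the one that moves. The step drawn here, read from left to right, is a Cope elimination.

The reactant is a tertiary amine oxide with a straight pentyl chain on nitrogen. N3 bears a formal positive charge and O1 a formal negative charge, and these two atoms are joined by a single bond. O1 bears no other substituent, and it is the only oxygen in the molecule. C8 stands between N3 and C9, and the three remaining carbons of the chain lie beyond C9 and take no part in any bond change. The atoms run in the sequence O1, N3, C8, C9, H9, with the oxygen at one end and the hydrogen at the other.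

Two bonds break: H9-C9 and C8-N3. One bond forms: H9-O1. C9-C8 rises to a double bond. The products are two neutral molecules. One is a terminal alkene of five carbons, with C8 now a methylene end and C9 bearing the propyl chain and one hydrogen. The other is dimethylhydroxylamine, in which the uncharged N3 keeps its two methyl groups and O1, and O1 now bears the former H9.

Both barriers are electronic energies in the gas phase, counted from the reactant at its lowest located minimum, on geometries from B3LYP-D3(BJ)/def2-SVP. 28.9 kcal/mol at M06-2X/def2-TZVP, 27.8 kcal/mol at ωB97M-V/def2-TZVP: this step's barrier moves by -1.1 kcal/mol between the two. Over 58 steps of the class, computed alike, that change has a median of -0.7 kcal/mol; its middle eight tenths run from -1.0 kcal/mol to 0.0 kcal/mol: this step lies under the lower end of that span. The barrier at M06-2X/def2-TZVP with the class's median added came within 0.7 kcal/mol of the barrier at ωB97M-V/def2-TZVP in eight of ten or more of these steps: allow for as much on a next step of the class. For this step the sum is 28.2 kcal/mol and the barrier at ωB97M-V/def2-TZVP 27.8 kcal/mol: 0.4 kcal/mol apart, within the allowance; that allowance is the span's longer side: a step can lie beyond the nearer end of the span and within the allowance; taken as it is, the barrier at M06-2X/def2-TZVP misses that at ωB97M-V/def2-TZVP by 1.1 kcal/mol; this step is one of the 58 steps counted.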